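Let us put the step on the board: `C#[C:1][C:6](C)(C)[CH2:4][C:9](C)=O>>C[C:6](C)=[CH2:4].C#[C:1][C:9](C)=O`. C9-C1 forms, C6-C1 breaks, C4-C9 breaks, and C6-C4 rises to a double bond. Read along the chain, this moves the alkyne carbon C1 from the quaternary carbon C6 onto the carbonyl carbon C9, and it cuts the chain between C4 and C9. One molecule goes in and two come out: `[CH2:4]=[C:6](C)C` carries C6 and C4, and `C#[C:1][C:9](C)=O` carries C1 and C9. At the saddle point the reacting atoms form a ring of four atoms, namely C1, C6, C4 and C9.

We have the saddle point and the minima on both sides as optimised at B3LYP-D3(BJ)/def2-SVP in the gas phase. Every other level we look at today is a single point on those structures. Two questions stand open on the board. How high is this saddle point, and how far apart do the numbers lie from one level to the next? We also want to see what each level gives for the reaction energy.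

Barriers are counted from the minimum at the reactant end of the path; unless something else is named they are given in electronic energy, in the gas phase, at B3LYP-D3(BJ)/def2-SVP. We begin with the level of the geometry itself. The calculation gives a barrier in electronic energy above the minimum at the reactant end of the path at B3LYP-D3(BJ)/def2-SVP in the gas phase that comes to 76.6 kcal/mol. Alongside it stands a 21.4 kcal/mol reaction energy in electronic energy between the minima at the two ends of the path at B3LYP-D3(BJ)/def2-SVP in the gas phase.

Next on the board comes a single point on the structures we already have. Here we write down a barrier in electronic energy above the minimum at the reactant end of the path at B3LYP/def2-SVP//B3LYP-D3(BJ)/def2-SVP in the gas phase that comes to 77.4 kcal/mol. Beside that barrier goes a 19.7 kcal/mol reaction energy in electronic energy between the minima at the two ends of the path at B3LYP/def2-SVP//B3LYP-D3(BJ)/def2-SVP in the gas phase. Going from B3LYP-D3(BJ)/def2-SVP to B3LYP/def2-SVP//B3LYP-D3(BJ)/def2-SVP, in electronic energy in the gas phase, moves the barrier, counted from the minimum at the reactant end of the path, by 0.9 kcal/mol, which counts as about the same.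

One more single point on those structures remains. What stands at the saddle point now? The calculation puts there a barrier in electronic energy above the minimum at the reactant end of the path at ωB97M-V/def2-TZVP//B3LYP-D3(BJ)/def2-SVP in the gas phase that comes to 80.7 kcal/mol. For the reaction itself we note a 23.1 kcal/mol reaction energy in electronic energy between the minima at the two ends of the path at ωB97M-V/def2-TZVP//B3LYP-D3(BJ)/def2-SVP in the gas phase. Going from B3LYP-D3(BJ)/def2-SVP to ωB97M-V/def2-TZVP//B3LYP-D3(BJ)/def2-SVP, in electronic energy in the gas phase, raises the barrier, counted from the minimum at the reactant end of the path, by 4.1 kcal/mol.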